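`CS(=O)(=O)[N:4]=[N+:1]=[N-:2].CO/[CH:8]=[CH:5]\C`

Notes on this one, for later. Two bonds have to be made: N4-C5 forms, and N2-C8 forms. No bond has to break outright as drawn. N4-N1 drops to a single bond, and C5-C8 drops to a single bond. The whole change, with labels on the atoms that react: `CS(=O)(=O)[N:4]=[N+:1]=[N-:2].CO/[CH:8]=[CH:5]\C>>CO[C@@H:8]1[N:2]=[N:1][N:4](S(C)(=O)=O)[C@@H:5]1C`. The step drawn here, read from left to right, is a 1,3-dipolar cycloaddition of an azide to an alkene.

Reading the structures: the azide is a chain of three nitrogens, N4, N1 and N2, with N1 in the middle carrying the formal plus charge and N2 at the open end carrying the formal minus charge. N4 is the other end, and it carries the sulfonyl group, a sulfur with two oxygens and a methyl group. The alkene has two carbons, C8 and C5, joined by the double bond. C8 carries the methoxy group and a hydrogen, C5 a methyl group and a hydrogen. In the product the sulfonyl group is still on N4, the methoxy group is still on C8, and the methyl group is still on C5. These groups take no part in the bonds drawn as changing. The product holds a five-membered ring. Going round it from C8: N2, N1, N4, C5, and back to C8. So each end of the azide chain meets one alkene carbon, N4 meeting C5 and N2 meeting C8, and N1 stays between N2 and N4.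

Three things are open, and I take them as they come along the path. Conventions for these notes: the level is B3LYP-D3(BJ)/def2-SVP in the gas phase, the energies are given in electronic energy and a barrier is counted from the complex of the two partners, unless something else is named. Also, bond orders are Wiberg bond orders in the IAO basis.

Watch N4 against C5 and N2 against C8: the point at 1% of the stretch of the path in which the bonds change has an electronic energy at B3LYP-D3(BJ)/def2-SVP in the gas phase of 12.6 kcal/mol above the complex of the two partners, with 2.53 Å for N4-C5 (bond order 0.05), 2.67 Å for N2-C8 (0.05).

Where does the transition state lie? The transition state lies at 43% of the stretch of the path in which the bonds change.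

How high does it stand? The calculation gives a barrier of 20.6 kcal/mol at B3LYP-D3(BJ)/def2-SVP in the gas phase, in electronic energy, above the complex of the two partners. Beside it goes a barrier of 25.7 kcal/mol at ωB97M-V/def2-TZVP//B3LYP-D3(BJ)/def2-SVP in the gas phase, in electronic energy, above the complex of the two partners.

How far have the two forming bonds come at the transition state? The two forming bonds have made 34% of their change in bond order at the transition state, on average: by that measure (under 40% early, over 60% late) it is early; where it lies on the way, in per cent of the stretch, is another measure.

The path has a single stage.

Back to N4-C5 and N2-C8 once more: the point at 49% of the stretch of the path in which the bonds change has an electronic energy at B3LYP-D3(BJ)/def2-SVP in the gas phase of 20.2 kcal/mol above the complex of the two partners, with 2.12 Å for N4-C5 (bond order 0.35), 2.09 Å for N2-C8 (0.42).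

The point at 49% of that stretch is not the path's end: its energy stands 40.6 kcal/mol above the minimum at the product end of the path. The step has a reaction energy of -20.4 kcal/mol at B3LYP-D3(BJ)/def2-SVP in the gas phase, in electronic energy, between the minima at the two ends of the path.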